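`C/[CH:4]=[CH:7]/[CH:5]=[CH:3]/CO.FC(F)[CH:8]=[O:2]`

On the board we have a methyl group on C4 and a hydroxymethyl group on C3, the two ends of the diene, and a difluoromethyl group on C8, the carbonyl carbon of the aldehyde. Written out in full, our step is `C/[CH:4]=[CH:7]/[CH:5]=[CH:3]/CO.FC(F)[CH:8]=[O:2]>>C[C@H:4]1[CH:7]=[CH:5][C@@H:3](CO)[O:2][C@H:8]1C(F)F`. As drawn, from left to right, this step is a hetero-Diels-Alder reaction of a diene with a heterodienophile. Reading the drawing, we see that C4-C8 and C3-O2 are the two new bonds, so a six-membered ring closes through O2. C7-C5 rises to a double bond. C4-C7 drops to a single bond, C5-C3 drops to a single bond, and C8-O2 drops to a single bond.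

How high is the climb, and how far down does the product lie? The forecaster reasoned that the difluoromethyl group would activate the aldehyde. The forecaster judged that the pairing would be only moderately activated. It thought that the methyl and hydroxymethyl groups would raise the barrier slightly. The forecaster pictured three pi bonds becoming one pi bond and two sigma bonds. It argued that the carbonyl pi bond lost would be a strong one. It thought that the lost conjugation of the diene would reduce the driving force further.

We fix our terms once: the setting, unless another is named: electronic energy, ωB97M-V/def2-TZVP//B3LYP-D3(BJ)/def2-SVP, the gas phase, with a barrier measured from the separated molecules. For the climb to the saddle point, the calculation gives a barrier of 15.2 kcal/mol in electronic energy above the separated molecules at ωB97M-V/def2-TZVP//B3LYP-D3(BJ)/def2-SVP in the gas phase. The blind forecast of 23.0 kcal/mol for the barrier in electronic energy above the separated molecules at ωB97M-V/def2-TZVP//B3LYP-D3(BJ)/def2-SVP in the gas phase lies 7.8 kcal/mol over the calculated value.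

We walk on through the other kinds of energy, one at a time. Next on the board comes a barrier of 17.6 kcal/mol in electronic energy with zero-point energy above the separated molecules at ωB97M-V/def2-TZVP//B3LYP-D3(BJ)/def2-SVP in the gas phase. Enthalpy brings us to a barrier of 16.5 kcal/mol in enthalpy above the separated molecules at ωB97M-V/def2-TZVP//B3LYP-D3(BJ)/def2-SVP in the gas phase. For free energy we write a barrier of 31.8 kcal/mol in free energy (harmonic, 1 atm) above the separated molecules at ωB97M-V/def2-TZVP//B3LYP-D3(BJ)/def2-SVP in the gas phase. The treatment of the low modes gives a barrier of 32.2 kcal/mol in free energy (low modes after Grimme, 1 atm) above the separated molecules at ωB97M-V/def2-TZVP//B3LYP-D3(BJ)/def2-SVP in the gas phase. For dissolved molecules the standard state of a free energy is the reference condition of unit molar concentration. On that footing we have a barrier of 29.9 kcal/mol in free energy (harmonic, 1 M) above the separated molecules at ωB97M-V/def2-TZVP//B3LYP-D3(BJ)/def2-SVP in the gas phase and a barrier of 30.3 kcal/mol in free energy (low modes after Grimme, 1 M) above the separated molecules at ωB97M-V/def2-TZVP//B3LYP-D3(BJ)/def2-SVP in the gas phase.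

Now we keep the structures and change the method. Keeping the structures of the saddle point and of the minima on both sides as B3LYP-D3(BJ)/def2-SVP gave them, the barrier in electronic energy above the separated molecules in the gas phase is 8.7 kcal/mol at B3LYP-D3(BJ)/def2-SVP, 8.4 kcal/mol at B3LYP-D3(BJ)/6-31G(d), 6.9 kcal/mol at PBE0-D3(BJ)/def2-SVP, 12.2 kcal/mol at ωB97X-D/def2-SVP and 15.2 kcal/mol at ωB97M-V/def2-TZVP. We take the comparisons one at a time. With B3LYP-D3(BJ)/def2-SVP as the reference, B3LYP-D3(BJ)/6-31G(d)//B3LYP-D3(BJ)/def2-SVP moves the barrier, counted from the separated molecules, by no more than 0.3 kcal/mol, in electronic energy in the gas phase: the two values count as about the same. With B3LYP-D3(BJ)/def2-SVP as the reference, PBE0-D3(BJ)/def2-SVP//B3LYP-D3(BJ)/def2-SVP gives a barrier, counted from the separated molecules, that is 1.8 kcal/mol lower, in electronic energy in the gas phase. With B3LYP-D3(BJ)/def2-SVP as the reference, ωB97X-D/def2-SVP//B3LYP-D3(BJ)/def2-SVP gives a barrier, counted from the separated molecules, that is 3.5 kcal/mol higher, in electronic energy in the gas phase.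

Last, we look at where the step leads. The path has a reaction energy of -28.9 kcal/mol in electronic energy between the minima at the two ends of the path at ωB97M-V/def2-TZVP//B3LYP-D3(BJ)/def2-SVP in the gas phase. It also has a reaction energy of -26.8 kcal/mol in electronic energy between the minima at the two ends of the path at B3LYP-D3(BJ)/def2-SVP in the gas phase. The two sides have a reaction energy of -35.5 kcal/mol in electronic energy between the separate, relaxed molecules of the two sides at ωB97M-V/def2-TZVP//B3LYP-D3(BJ)/def2-SVP in the gas phase. The blind forecast of -16.0 kcal/mol for the reaction energy in electronic energy between the separate, relaxed molecules of the two sides at ωB97M-V/def2-TZVP//B3LYP-D3(BJ)/def2-SVP in the gas phase lies 19.5 kcal/mol over the calculated value.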